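How do I read this step from its structures, and what margin do I keep on its barrier?

Start with the drawing: `CC(C)[C@@H:3]1[C:5](C)=[CH:9][C:2]1=O>>CC(C)/[CH:3]=[C:5](\C)[CH:9]=[C:2]=O`. As drawn, from left to right, this step is an electrocyclic ring opening of a cyclobutenone to a vinylketene.

The reactant is a four-membered ring of C2, C3, C5 and C9. C2 carries the carbonyl oxygen. C3 is a stereocentre and carries an isopropyl group and one hydrogen. C5 carries a methyl group, and C9 carries one hydrogen. C5 and C9 share the double bond of the ring. The product is an open chain, with the isopropyl group on C3 at one end and the ketene oxygen on C2 at the other. C2-C3 breaks. C9-C5 drops to a single bond. C5-C3 rises to a double bond. C2-C9 also rises to a double bond, and C2 ends up doubly bonded to both C9 and its oxygen.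

Nothing was optimised in a solvent model: the gas-phase geometries are kept, and the energy in such a model is computed on them as they are; barriers are told in electronic energy, at B3LYP-D3(BJ)/def2-SVP; a barrier is counted from the reactant at its lowest located minimum. In the gas phase this step's barrier is 26.6 kcal/mol; in a conductor-like polarizable continuum model of toluene it is 27.5 kcal/mol, and the shift is +0.9 kcal/mol. Across the 919 steps counted in this class, the median of the shifts is +0.8 kcal/mol, and +0.3 kcal/mol to +1.1 kcal/mol is the span of eight in ten; this step belongs to those counted and lies within that span. With a further step of the class in view, the barrier in the conductor-like model of toluene is estimated as the one in the gas phase plus 0.8 kcal/mol; the margin that goes with the estimate is 0.5 kcal/mol, the span's greatest distance from the median; the margin is as wide as the shift scatters in the class and says nothing of a model's accuracy; at 0.5 kcal/mol the margin is over half of the median's 0.8 kcal/mol: the rule says which way the barrier shifts rather than how far. On the present step 26.6 kcal/mol plus 0.8 kcal/mol comes out at 27.4 kcal/mol; in the conductor-like model of toluene the calculation finds 27.5 kcal/mol, so that 0.1 kcal/mol lies between the two, inside the margin; the barrier in the gas phase, left as it is, lies 0.9 kcal/mol from the value computed in the conductor-like model of toluene.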